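The question is which bonds have to be made and broken in `CC[N+:7](=[CH2:8])[O-:5].c1coc([C:9]#[N:3])n1>>CC[N:7]1[CH2:8][N:3]=[C:9](c2ncco2)[O:5]1`, and what the computed barrier of this step says about a further step of its class.

The step drawn here, read from left to right, is a 1,3-dipolar cycloaddition of a nitrone to a cyano group.

C8-N3 and O5-C9 are the two bonds that form, and none breaks. The nitrone is a chain of three atoms, C8, N7 and O5: N7 bears the formal positive charge and an ethyl group, O5 bears the formal negative charge, and C8 is a methylene end with two hydrogens. C8-N7 drops to a single bond, and the product carries no formal charge on N7 or O5. The second molecule carries its cyano group, C9 and N3, on a five-membered ring of three carbons, one oxygen and one nitrogen; the ring carbon bonded to C9 stands between that oxygen and that nitrogen. N3-C9 is a triple bond in the reactant and a double bond in the product. The product holds a new five-membered ring in the sequence N7, C8, N3, C9, O5, and the two rings are linked through C9.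

Every structure stays as optimised in the gas phase; a solvent model changes the energy alone; barriers are heights above the separated molecules; one level serves throughout, B3LYP-D3(BJ)/def2-SVP, and the energies are electronic. For this step the calculation gives a barrier of 7.6 kcal/mol in the gas phase and of 8.5 kcal/mol in a conductor-like polarizable continuum model of toluene, a shift of +0.9 kcal/mol with the change of medium. Taking the 56 counted steps of the class together, the median shift of the barrier is +2.2 kcal/mol; eight of ten lie between +0.9 kcal/mol and +3.3 kcal/mol; this step, itself counted, lies at the lower edge of that span. For a further step that belongs to this class, its barrier in the gas phase plus 2.2 kcal/mol stands for the one in the conductor-like model of toluene, in most cases within 1.3 kcal/mol, the farthest that the span runs from its median; the margin speaks of the shift alone and leaves open whether the continuum model is right; at 1.3 kcal/mol the margin is over half of the median's 2.2 kcal/mol: the rule says which way the barrier shifts rather than how far. Taking this step as the case, 7.6 kcal/mol plus 2.2 kcal/mol is 9.8 kcal/mol, beside 8.5 kcal/mol computed in the conductor-like model of toluene, and that leaves 1.3 kcal/mol, inside the margin; had nothing been added, only 0.9 kcal/mol would lie between the two: this step is served better without the rule.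

How often such an estimate holds was counted on some computed cases of the class; for further cases it may hold less often.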